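Student: How far along its path does the saddle point of this step lie, and does the step go with its class?

Tutor: Let us begin at the reactant end of the path, before any bond has started to change, with the two molecules `CC(C)(Br)[C:5]#[CH:7]` and `C[BH:4]C`. At the other end of the path stands `CC(C)(Br)/[CH:5]=[CH:7]/[B:4](C)C`. As drawn, from left to right, this step is a hydroboration of an alkyne by a free monomeric borane, boron and hydrogen adding to one side over four centres.

Take the alkyne atom by atom. Its triple bond joins C7 and C5. C7 is the terminal carbon and carries one hydrogen of its own. C5 carries no hydrogen; its neighbour is a saturated carbon that bears two methyl groups and a bromine atom. The bromine is attached to that neighbour, one atom away from C5, and is bonded to neither carbon of the triple bond.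

Now the borane. Its boron atom is B4, and three groups are attached to it: two methyl groups and the hydrogen H4.

Next, read across to the product and ask where each reacting atom has ended up. Boron now stands on C7, and C7-B4 is a new bond. The former H4 now stands on C5, and C5-H4 is a new bond. B4-H4 breaks. That makes two bonds that form and one that breaks, all among the four atoms C7, C5, B4 and H4. Boron and H4, bonded to each other at the reactant end, end up on the two carbons of one and the same triple bond. C7-C5 is drawn triple in the alkyne and double in the product.

Finally, see what each reacting atom carries in the product. C7 holds its original hydrogen and the boron, and that boron keeps both of its methyl groups. C5 holds the former H4 and the saturated carbon with its two methyl groups and its bromine. The carbon-bromine bond is drawn alike on both sides of the reaction. Boron therefore stands on the terminal carbon of the former alkyne, and the new hydrogen stands on the carbon that bears the branched, bromine-carrying group.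

How far a bond has come means the share that it has made of its change in Wiberg bond order between the path's two ends; energies are electronic, at B3LYP-D3(BJ)/def2-SVP, in the gas phase, counted from the complex of the two partners. This step's barrier is 4.7 kcal/mol and its reaction energy -50.0 kcal/mol. The saddle point in numbers: C7-B4 1.78 Å (bond order 0.54), C5-H4 1.92 Å (bond order 0.09) and B4-H4 1.24 Å (bond order 0.79). 26%: so far, on the mean, the three forming and breaking bonds have come at the saddle point; over 92 steps of the class, computed alike, the median is 28%, and the middle eight tenths run from 21% to 34%: this step lies inside that span. Halved at the median of their reaction energies, -48.9 kcal/mol, these steps show a median of 26% at the saddle points of the more downhill half and of 29% in the other half: 3 points apart, the more downhill half the less far along, but step by step the tie is weak (a correlation of +0.27 between reaction energy and progress; under +0.50): in this class the two halves do not part clearly; this step is of the more downhill half. Three classes computed alike, in the order of their median reaction energies, each with that median and with the median of how far the bonds have come at its saddle points: this step's class, 92 steps: -48.9 kcal/mol, 28%; a 1,3-dipolar cycloaddition of a nitrone to a nitrile, 68 steps: -16.6 kcal/mol, 40%; a [2,3] rearrangement of an allyl sulfinate to an allyl sulfone, 38 steps: +3.2 kcal/mol, 46%. Eight of ten or more of the steps of this step's class keep within 7 points of its median; allow for as much on a next step of the class. At the more reliable ωB97M-V/def2-TZVP the median reaction energy for the [2,3] rearrangement of an allyl sulfinate to an allyl sulfone would be about -11 kcal/mol in place of +3.2 kcal/mol, so over half of the steps counted for it are downhill, not uphill.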